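I read the drawing first: `C[C@@H]1[C@@H](C=O)[C@@H:5]2[N:6]=[N:4][C@H:1]1[CH:9]=[N:7]2>>C[C@@H]1[C@@H](C=O)[CH:5]=[N:7][CH:9]=[CH:1]1.[N:4]#[N:6]`. C5 carries the azo nitrogen N6, the imine nitrogen N7 and the carbon bearing the formyl group. C1 carries the azo nitrogen N4, the imine carbon C9 and the carbon bearing the methyl group. N4 and N6 share a double bond, and they bridge C1 and C5. The reactant holds a six-membered ring spanned by a two-nitrogen bridge. That settles the connectivity for me.

The step drawn here, read from left to right, is a retro-Diels-Alder loss of dinitrogen from the bicyclic adduct of an azine and an alkene.

I name the changes now. Two bonds break: C1-N4 and N6-C5. N4-N6 becomes the triple bond of dinitrogen. C5-N7 rises to a double bond. C1-C9 rises to a double bond. N7-C9 drops to a single bond. I commit to that reading.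

What would one foresee from these structures? The two bonds should break in one event, on a path with a single saddle and one stage. The forecaster argued that the release of a very stable small molecule would make the step strongly downhill, so the transition state should lie early. The forecaster judged the two breaking bonds to be inequivalent. The forecaster reasoned that a carbon bound to two nitrogens would hold its bonds more loosely. It also thought the imine nitrogen would accommodate the developing electron density at C5. The surroundings of C1 were thought to be less polarized. So N6-C5 should lengthen ahead of C1-N4. The forecaster reasoned that the imine nitrogen next to C5 and the nearby formyl group would have a weakening influence on the barrier.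

I fix my terms before I walk the path: energies are given in electronic energy at B3LYP-D3(BJ)/def2-SVP in the gas phase, unless something else is named, and a barrier is counted from the minimum at the reactant end of the path. Also, the bond orders are of Wiberg's kind, in the IAO basis.

Where does the transition state lie? The transition state comes at 27% of the stretch of the path in which the bonds change. The blind forecast that the transition state would be early holds: judged by how far the bond changes have come at the transition state, 39% on average (under 40% early, over 60% late), the transition state is early; the per cent of the stretch says where it lies on the way, which is another measure.

How high is the saddle? The climb comes out as a barrier in electronic energy above the minimum at the reactant end of the path at ωB97M-V/def2-TZVP//B3LYP-D3(BJ)/def2-SVP in the gas phase that comes to 11.8 kcal/mol. Beside it stands a barrier in electronic energy above the minimum at the reactant end of the path at B3LYP-D3(BJ)/def2-SVP in the gas phase that comes to 8.0 kcal/mol. The blind forecast of 22.0 kcal/mol for the barrier in electronic energy above the minimum at the reactant end of the path at B3LYP-D3(BJ)/def2-SVP in the gas phase was 14.0 kcal/mol too high.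

Do C1-N4 and N6-C5 change together or one after the other? The blind forecast that N6-C5 would change before C1-N4 along the path does not hold: along the path C1-N4 and N6-C5 change together. C1-N4 is half changed at 33% of the stretch of the path in which the bonds change, and N6-C5 is half changed at 35% of that stretch.

Then the shape of the path: the blind forecast that the path would run in one stage holds: along the path the bonds change in one stage.

I go back to C1-N4 and N6-C5 and read their lengths. At 52% of the stretch of the path in which the bonds change the electronic energy at B3LYP-D3(BJ)/def2-SVP in the gas phase is 0.3 kcal/mol below the minimum at the reactant end of the path, with C1-N4 at 2.11 Å (bond order 0.24), N6-C5 at 2.06 Å (0.26).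

I keep my eye on N4 and N6, the two atoms of the leaving dinitrogen. At 95% of that stretch the energy is -19.2 kcal/mol, with C1-N4 at 2.54 Å (bond order 0.05), N6-C5 at 2.46 Å (0.06).

The point at 95% of that stretch is not the path's end: its energy stands 12.7 kcal/mol above the minimum at the product end of the path. The calculation gives a reaction energy of -31.9 kcal/mol in electronic energy between the minima at the two ends of the path at B3LYP-D3(BJ)/def2-SVP in the gas phase.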